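The first thought on seeing these structures is of the ring that closes between them: `CC(C)/[CH:2]=[S+:5]/[O-:9].C[C:7](C)=[CH:8]CC#N>>CC(C)[C@@H:2]1[S:5][O:9][C:7](C)(C)[C@H:8]1CC#N`.

The step drawn here, read from left to right, is a 1,3-dipolar cycloaddition of a sulfine (a thiocarbonyl oxide) to an alkene.

Partner A is `CC(C)/[CH:2]=[S+:5]/[O-:9]`, which bears C2, S5 and O9, and partner B is `C[C:7](C)=[CH:8]CC#N`, which bears C7 and C8.

What can be read off the drawing? Two bonds form, C2-C8 and O9-C7. The drawn double bonds C2-S5 and C8-C7 each drop to a single bond, and S5 stays joined to O9. The product ring holds five atoms: C2, S5, O9, C7 and C8. C2 carries the isopropyl group, C7 carries two methyl groups, and C8 carries the cyanomethyl chain.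

How long should the two contacts be at the transition state? The forecaster pictured C2 as the electrophilic end of the dipole. It reasoned that the tertiary carbon C7 would carry a partial positive charge while O9 closed onto it. The C2-C8 contact should therefore be the tighter of the two. The O9-C7 contact was expected to stand further out, since bond formation at a tertiary carbon should push it outward; the forecaster mistakenly thought that the small size of oxygen would do so too, though a smaller atom favours a shorter contact.

What should the transition state look like? The forecaster judged that it would be central, with a geometry between those of the reactants and the product.

How high should the barrier be? The forecaster thought of the sulfine as a weak dipole and of the alkene as unactivated, and it expected the distant cyano group to help hardly at all. It reasoned that the free energy must also pay for joining two molecules into one ordered ring.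

Now to the saddle point itself. The calculation finds a single imaginary frequency of 352i cm-1, and the path has a single stage.

The carbon-carbon contact comes up for inspection here. The optimised structure has C2-C8 measuring 2.22 Å at the transition state; the forecast of 2.25 Å for C2-C8 came out 0.03 Å too long, which counts as a hit. The new bond ends with C2-C8 measuring 1.54 Å at the product end of the path.

On the oxygen side there is O9-C7 measuring 2.30 Å at the transition state. The forecast of 2.45 Å for O9-C7 came out 0.15 Å too long, which counts as a hit. This ring bond ends with O9-C7 measuring 1.45 Å at the product end of the path.

How is the motion across the saddle point shared? C2-C8 makes up 59% of the stretching of the two forming bonds in the imaginary mode, and O9-C7 makes up 41% of the stretching of the two forming bonds in the imaginary mode.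

Next come the bonds themselves. Charges are IAO charges and bond orders are Wiberg bond orders in the IAO basis, at B3LYP-D3(BJ)/def2-SVP. The forming bonds show a C2-C8 bond order of 0.37 at the transition state and an O9-C7 bond order of 0.24. The bonds of the two partners stand at a C2-S5 bond order of 1.32, a C8-C7 bond order of 1.48 and an S5-O9 bond order of 1.14. C2-C8 stands at 38% of its change in bond order, and O9-C7 stands at 26% of its change in bond order. The two forming bonds have made 32% of their change in bond order on average, alongside a synchronicity of 0.82 at the transition state. The blind forecast that the transition state would be central does not hold: the transition state is early.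

What passes between the partners? For the frontier orbitals, the gap from the HOMO of partner B to the LUMO of partner A at B3LYP-D3(BJ)/def2-SVP, 5.2 eV, is smaller than the gap from the HOMO of partner A to the LUMO of partner B at B3LYP-D3(BJ)/def2-SVP, 6.5 eV. Charge crosses as well: partner B has given up 0.11 e of charge at the transition state, and partner A has taken up 0.11 e of charge at the transition state.

The energies remain. What follows is free energy (harmonic, 1 atm) at ωB97M-V/def2-TZVP on geometries from B3LYP-D3(BJ)/def2-SVP in the gas phase wherever nothing else is named, with each barrier counted from the separated molecules. Across the whole step the calculation gives a -18.9 kcal/mol reaction energy in free energy (harmonic, 1 atm) between the separate, relaxed molecules of the two sides at ωB97M-V/def2-TZVP//B3LYP-D3(BJ)/def2-SVP in the gas phase. With the saddle point and the minima on both sides kept as optimised at B3LYP-D3(BJ)/def2-SVP, the barrier in free energy (harmonic, 1 atm) above the separated molecules in the gas phase comes to 21.0 kcal/mol at B3LYP-D3(BJ)/def2-SVP, 34.3 kcal/mol at B3LYP/6-31G(d), 21.3 kcal/mol at PBE0-D3(BJ)/def2-SVP, 28.9 kcal/mol at ωB97X-D/6-311+G(d,p) and 31.8 kcal/mol at ωB97M-V/def2-TZVP. The blind forecast of 27.0 kcal/mol for the barrier in free energy (harmonic, 1 atm) above the separated molecules at ωB97M-V/def2-TZVP//B3LYP-D3(BJ)/def2-SVP in the gas phase came out 4.8 kcal/mol too low.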